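Student: If a paper quotes a barrier for this ring closure, how does that figure look when the level of theory is changed?

Tutor: Let us start with the molecule itself, `C/[C:5](CCCN)=[O+:8]\[O-:1]`. The carbon C5 carries a methyl group and a chain of three methylene groups that ends in an amino group. C5 is drawn with a double bond to O8, O8 bears a formal positive charge, and O8 is joined to the terminal oxygen O1, which bears the formal negative charge. In the product `C[C:5]1(CCCN)[O:1][O:8]1` both formal charges are gone. C5 still holds its methyl group and its aminopropyl chain, and it now sits in a ring of three atoms with the two oxygens. Reading one drawing against the other, C5-O1 forms, and C5-O8 drops to a single bond. The link between the two oxygens is drawn the same on both sides, and the amino group at the end of the chain takes no part in the drawn change.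

The saddle point of this closure and the minima on both sides of it were optimised at B3LYP-D3(BJ)/def2-SVP. Every other level is then applied to those same structures as a single point. Before any energy is named, one convention: energies are given in electronic energy at B3LYP-D3(BJ)/def2-SVP in the gas phase, unless something else is named, and a barrier is counted from the minimum at the reactant end of the path.

What is open, then? How high is the climb from the open oxide to the saddle point at the geometry's own level? What does each of the other levels make of it? What does the dispersion term contribute?

For the climb itself, keeping the structures of the saddle point and of the minima on both sides as B3LYP-D3(BJ)/def2-SVP gave them, the barrier in electronic energy above the minimum at the reactant end of the path in the gas phase is 22.1 kcal/mol at B3LYP-D3(BJ)/def2-SVP, 22.4 kcal/mol at B3LYP/def2-SVP, 22.3 kcal/mol at M06-2X/def2-TZVP and 20.0 kcal/mol at ωB97M-V/def2-TZVP.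

The energy of the closure as a whole comes next. At the geometry's own level the ring closure has a -19.4 kcal/mol reaction energy in electronic energy between the minima at the two ends of the path at B3LYP-D3(BJ)/def2-SVP in the gas phase. With the dispersion term left out, the same pair of minima shows a -19.6 kcal/mol reaction energy in electronic energy between the minima at the two ends of the path at B3LYP/def2-SVP//B3LYP-D3(BJ)/def2-SVP in the gas phase. The next level yields a -24.7 kcal/mol reaction energy in electronic energy between the minima at the two ends of the path at M06-2X/def2-TZVP//B3LYP-D3(BJ)/def2-SVP in the gas phase. The remaining level returns a -23.4 kcal/mol reaction energy in electronic energy between the minima at the two ends of the path at ωB97M-V/def2-TZVP//B3LYP-D3(BJ)/def2-SVP in the gas phase.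

Now the shifts of the barrier against the geometry's own level, in the same order. For the dispersion term, at B3LYP-D3(BJ)/def2-SVP, in electronic energy, the D3(BJ) dispersion term moves the barrier, counted from the minimum at the reactant end of the path, by 0.3 kcal/mol, which counts as about the same. Then, going from B3LYP-D3(BJ)/def2-SVP to M06-2X/def2-TZVP//B3LYP-D3(BJ)/def2-SVP, in electronic energy in the gas phase, moves the barrier, counted from the minimum at the reactant end of the path, by 0.2 kcal/mol, which counts as about the same. Finally, going from B3LYP-D3(BJ)/def2-SVP to ωB97M-V/def2-TZVP//B3LYP-D3(BJ)/def2-SVP, in electronic energy in the gas phase, lowers the barrier, counted from the minimum at the reactant end of the path, by 2.1 kcal/mol.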